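In `COc1ccc([CH2:5][C:6][O:4]C)cc1>>COc1ccc(/[CH:5]=[CH:6]\[O:4]C)cc1`, the bond H5-C5 has to break and the bond H5-C6 has to form. The step drawn here, read from left to right, is a 1,2-shift of hydrogen in a singlet carbene. As drawn, C6 holds two bonds, one to C5 and one to O4, and C5 carries H5, a second hydrogen and the ring with its methoxy group. In the product, C5-C6 is a double bond and O4 still stands on C6.

How high is the saddle point between these two structures? Which kind of energy does a quoted barrier stand for, and from which minimum is it counted?

Barriers are counted from the reactant at its lowest located minimum; unless something else is named they are given in electronic energy, in the gas phase, at ωB97M-V/def2-TZVP//B3LYP-D3(BJ)/def2-SVP. On that convention the calculation finds a barrier in electronic energy above the reactant at its lowest located minimum at ωB97M-V/def2-TZVP//B3LYP-D3(BJ)/def2-SVP in the gas phase that comes to 24.1 kcal/mol. Starting from the bare electronic energy, the next kind on the way is the one with zero-point energy, and here the step has a barrier in electronic energy with zero-point energy above the reactant at its lowest located minimum at ωB97M-V/def2-TZVP//B3LYP-D3(BJ)/def2-SVP in the gas phase that comes to 21.6 kcal/mol. Going from electronic energy to electronic energy with zero-point energy at B3LYP-D3(BJ)/def2-SVP in the gas phase lowers the barrier, counted from the reactant at its lowest located minimum, by 2.5 kcal/mol. Enthalpy comes next, with a barrier in enthalpy above the reactant at its lowest located minimum at ωB97M-V/def2-TZVP//B3LYP-D3(BJ)/def2-SVP in the gas phase that comes to 21.5 kcal/mol.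

The free energy of activation is the difference in Gibbs free energy between the transition state and the reactant, the quantity that enters the rate constant in transition-state theory. With every vibration treated as harmonic, the calculation arrives at a barrier in free energy (harmonic, 1 atm) above the reactant at its lowest located minimum at ωB97M-V/def2-TZVP//B3LYP-D3(BJ)/def2-SVP in the gas phase that comes to 21.3 kcal/mol. Going from electronic energy to free energy (harmonic, 1 atm) at B3LYP-D3(BJ)/def2-SVP in the gas phase lowers the barrier, counted from the reactant at its lowest located minimum, by 2.8 kcal/mol. How do the low modes enter? Their treatment after Grimme yields a barrier in free energy (low modes after Grimme, 1 atm) above the reactant at its lowest located minimum at ωB97M-V/def2-TZVP//B3LYP-D3(BJ)/def2-SVP in the gas phase that comes to 21.5 kcal/mol. The standard state is the next choice, and for the harmonic treatment it gives a barrier in free energy (harmonic, 1 M) above the reactant at its lowest located minimum at ωB97M-V/def2-TZVP//B3LYP-D3(BJ)/def2-SVP in the gas phase that comes to 21.3 kcal/mol. With the low modes after Grimme, the same choice gives a barrier in free energy (low modes after Grimme, 1 M) above the reactant at its lowest located minimum at ωB97M-V/def2-TZVP//B3LYP-D3(BJ)/def2-SVP in the gas phase that comes to 21.5 kcal/mol.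

There remains the starting point of the count. The path has a minimum at its reactant end, a starting point of its own, and from it the calculation counts a barrier in electronic energy above the minimum at the reactant end of the path at ωB97M-V/def2-TZVP//B3LYP-D3(BJ)/def2-SVP in the gas phase that comes to 24.0 kcal/mol.

Where does the step lead? The step has a reaction energy in electronic energy between the minima at the two ends of the path at ωB97M-V/def2-TZVP//B3LYP-D3(BJ)/def2-SVP in the gas phase that comes to -45.8 kcal/mol. The same path has a reaction energy in electronic energy between the minima at the two ends of the path at B3LYP-D3(BJ)/def2-SVP in the gas phase that comes to -50.4 kcal/mol.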